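Let us begin with what the forecaster saw: the structures and the bonds that change, and no number of the calculation. We put the same drawing on our board: `n1c(F)c(-c2n(cc(c2F)CNC)S(c2c[n:8]cc(C)c2)(=O)=O)ccc1.[CH2:2](c1ccc(cc1)F)[Br:6]>>Fc1c(-c2c(c(cn2S(c2c[n+:8](cc(c2)C)[CH2:2]c2ccc(F)cc2)(=O)=O)CNC)F)cccn1.[Br-:6]`.

What happens here is a substitution of halide by a pyridine-type nitrogen.

N8 is the ring nitrogen of the substrate, in the ring that bears the methyl group and the sulfonyl group. C2 is the methylene carbon of the fluorobenzyl bromide, and it carries Br6. On the right of the arrow, N8 bears a formal positive charge and bromide stands as an anion. N8-C2 forms and C2-Br6 breaks.

Now we retell the reasoning from those structures. The forecaster reasoned that two neutral partners would become an ion pair, and it expected that to cost energy. It judged the pyridine to be a weak nucleophile. The forecaster reasoned that the sulfonyl group would withdraw electron density and that the methyl group would return only a little. It expected the benzylic carbon to work in the other direction, and it expected bromide to be a good leaving group. The forecaster inferred one figure for the barrier from these effects. It also expected a benzylic transition state to have both partial bonds fairly long. It reasoned that the carbon-bromine bond should stretch from its normal length. The forecaster argued that the forming N8-C2 bond should be somewhat longer than the final bond, because substantial bonding would be needed to offset the charge separation.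

We turn now to the calculation.

The neural network potential OrbMol v2 gave the energies and geometries. One convention for the board: energies are gas-phase electronic energy, measured from the partners' complex, save where noted.

How high is the barrier for this step? We write up a 31.9 kcal/mol barrier. The blind guess of 26.0 kcal/mol for the barrier turned out 5.9 kcal/mol too low. One starting conformer stands behind the barrier.

Next we look at the transition state itself. Charges and Wiberg bond orders stem from GFN2-xTB. The three reacting atoms stand with N8-C2-Br6 at 165° at the transition state. And the charge between the two partners? The substrate has given up charge at the saddle point, and the fluorobenzyl bromide has taken up charge at the transition state.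

Take the new bond. The product has an N8-C2 length of 1.50 Å in the path's last minimum, and the saddle point has N8-C2 of length 1.91 Å in the transition state. The forecast of 2.02 Å for N8-C2 proved 0.11 Å too long.

Beside each other on the board we write N8-C2 with a bond order of 0.38 and C2-Br6 with a bond order of 0.43.

Now the carbon-bromine bond. The reactant has C2-Br6 measuring 1.96 Å at the start of the path, and the saddle point shows C2-Br6 at 2.61 Å at the saddle point. The guess of 2.52 Å for C2-Br6 turned out 0.09 Å too short. The potential mimics ωB97M-V in def2-TZVPD.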